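Start with what stays put: every bond survives this step, and the benzimidazole, the central benzene ring and the thiophene keep their connections on both sides. Here is the molecule: `c1cccc2c1nc([nH]2)-c1ccc[c:4](c1)[N:2]([C:6](=[O:7])[c:5]1[cH:3]ccs1)[CH3:1]` What turns? Read it off the drawing: C6-N2, which joins the carbonyl carbon C6 to N2, the nitrogen that also holds the methyl C1 and the benzene ring at C4. The motion is a rotation about the bond from carbon to nitrogen in an N-aryl amide. Which groups trade sides? In the first minimum C1 stands on the side of O7, and in the second minimum C4 does. The origin of coordinates and energies is OrbMol v2 (a neural network potential).

The forecaster had only the drawing and the motion. The forecaster reasoned that C6-N2 was an amide bond whose partial double-bond character had to be lost on turning, yet judged that cost lower than in a simple amide. N2 shared its lone pair with the aryl ring through C4, the electron-rich thiophene already donated into C6, and crowding in this tertiary amide unsettled the starting form somewhat. The start, with C1 beside O7, seemed the favoured form, since the rings could lie face-to-face and the aryl ring stayed clear of the carbonyl oxygen's electrons. The end form, with the aryl ring beside O7 and the methyl against the thiophene, was judged less favourable, and the distant benzimidazole was thought to matter little. At the saddle point, the forecaster reasoned, N2 would pyramidalise and its lone pair would leave the carbonyl system, stretching C6-N2.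

How steep is the climb? The zero is the starting form, with gas-phase electronic energy. The path crosses a barrier of 9.7 kcal/mol. The barrier rests on one starting conformer. The step ends 5.0 kcal/mol above its start, which leaves a barrier of 4.7 kcal/mol for the way back. For the barrier the forecast came to 14.5 kcal/mol, 4.8 kcal/mol too high. The guess for end minus start, 2.3 kcal/mol, came out 2.7 kcal/mol too low. The potential imitates ωB97M-V/def2-TZVPD.

What happens along the axis? In the first minimum C6-N2 is 1.38 Å, at the transition state 1.45 Å, in the second minimum 1.39 Å. The forecast of 1.44 Å for the axis at the transition state ended up 0.01 Å too short. C6-O7 runs from 1.22 Å in the first minimum to 1.20 Å at the transition state and to 1.21 Å in the second minimum, and C6-C5 is 1.49 Å in the first minimum, 1.46 Å at the saddle point and 1.49 Å in the second minimum. How far does the turn go? At the saddle point the torsion angle O7-C6-N2-C1 comes to 72°; it is about 0° in the first minimum and about 145° in the second minimum. The dihedral angle O7-C6-N2-C4 moves from about -155° in the first minimum to -68° at the transition state and to about -15° in the second minimum. At the saddle point both groups on N2 lean toward O7, one on each face of the carbonyl plane. And the nitrogen? At the transition state the angle sum at N2 comes to about 345°; it is 357° in the first minimum and 356° in the second minimum. Does anything else move? C6-C5 turns as well on the way: the departure from flat about C6-C5 runs from about 20° in the first minimum to about 0° at the saddle and to about 30° in the second minimum. N2-C4 turns as well on the way. Only one of the two paths over the top was followed.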